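Working from `COc1ccc([C:3](=[O:6])[SiH3:4])cc1>>COc1ccc([C:3][O:6][SiH3:4])cc1`, the bonds at stake are Si4-O6, which forms, and Si4-C3, which breaks. As drawn, from left to right, this step is a 1,2-shift of silicon from carbon to oxygen in an acylsilane. The third change sits between the two atoms that stay joined: C3-O6 drops to a single bond.

Now the reactant, `COc1ccc([C:3](=[O:6])[SiH3:4])cc1`. It has a six-membered benzene ring with two substituents para to each other: a methoxy group on one ring carbon and the acyl carbon C3 on the other. C3 has three neighbours: the ring carbon, O6 through a double bond and Si4 through a single bond. O6 is a terminal carbonyl oxygen, bound to C3 alone. Si4 carries three hydrogens, and its fourth bond is the one to C3. One molecule goes in and one comes out, and neither side carries a formal charge as drawn.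

The spectators are easy to list. The three hydrogens stay on Si4 as one silyl group. The bond from C3 to its ring carbon is there on both sides. The methoxy oxygen stays on its ring carbon and keeps its methyl group, and the ring itself is the same benzene ring on both sides.

The product, `COc1ccc([C:3][O:6][SiH3:4])cc1`, is new in one bond, Si4-O6. O6 now bears C3 and the silyl group, and C3 now bears just the ring carbon and O6: as drawn, a carbene carbon with two neighbours and no hydrogen.

The geometries come from B3LYP-D3(BJ)/def2-SVP; the barriers, electronic energies in the gas phase, count from the reactant at its lowest located minimum. From B3LYP-D3(BJ)/def2-SVP to B3LYP-D3(BJ)/def2-TZVP this step's barrier goes from 33.9 kcal/mol to 30.2 kcal/mol: by -3.7 kcal/mol. Over 41 steps of the class, computed alike, that change has a median of -3.6 kcal/mol; its middle eight tenths run from -3.9 kcal/mol to -3.2 kcal/mol: this step lies inside that span. A next step of this class computed alike: its barrier at B3LYP-D3(BJ)/def2-SVP plus the class's median, give or take 0.4 kcal/mol, is what to expect at B3LYP-D3(BJ)/def2-TZVP: it held in eight of ten or more of these steps. For this step too the sum came within the allowance: 30.3 kcal/mol, 0.1 kcal/mol from its barrier at B3LYP-D3(BJ)/def2-TZVP; without the median added the miss is 3.7 kcal/mol; this step is one of the 41 steps counted.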